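I read the groups off the drawing: `C[N-:6][N+:3]#[C:7]C(F)(F)F.COC(C[C:8]#[CH:4])OC>>COC(C[c:8]1[c:7](C(F)(F)F)[n:3][n:6](C)[cH:4]1)OC`. C7 carries the trifluoromethyl group. N6 carries a methyl group. N3 stands between C7 and N6. C4 is the terminal alkyne carbon and bears one hydrogen. C8 carries a methylene, and that methylene leads to a carbon with two methoxy groups.

As drawn, from left to right, this step is a 1,3-dipolar cycloaddition of a nitrile imine to an alkyne.

Partner A is `C[N-:6][N+:3]#[C:7]C(F)(F)F`, which bears N3, N6 and C7, and partner B is `[CH:4]#[C:8]CC(OC)OC`, which bears C4 and C8. I fix the bookkeeping now. Two bonds must form: C7-C8 and N6-C4. The product has a five-membered ring. This path joins C7 to C8 and N6 to C4.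

Next I take up what the structures alone suggested. The forecaster reasoned that the trifluoromethyl group makes C7 the electrophilic end of partner A. It reasoned that the methyl group leaves N6 the nucleophilic end. It thought that C4 carries the larger coefficient in the filled orbital of partner B. The forecaster concluded that this path misses the electronic match. A barrier above that of a well-matched pair would follow. The forecaster expected C7-C8 to run ahead of N6-C4. It reasoned that the electrophilic C7 would draw the alkyne toward itself.

Now the saddle point. The path runs in one stage. I measure the two new contacts, and the optimised structure has 2.33 Å for C7-C8 and 2.46 Å for N6-C4 at the transition state. The forecast of 2.22 Å for C7-C8 was 0.11 Å too short, which counts as a hit. The forecast of 2.32 Å for N6-C4 was 0.14 Å too short, which counts as a hit.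

How far has each bond come? The bond orders are of Wiberg's kind, in the IAO basis and the charges are IAO charges, at B3LYP-D3(BJ)/def2-SVP. The bond order of C7-C8 at the transition state, 0.22, and that of N6-C4, 0.18, are about the same. C7-C8 has made 17% of its change in bond order at the transition state, and N6-C4 has made 14% of its change in bond order. The blind forecast that C7-C8 would be further along than N6-C4 at the transition state does not hold: at the transition state, C7-C8 and N6-C4 are about equally far along. I also check bonds inside the partners. The saddle point shows an N3-N6 bond order of 1.54 at the transition state, a C7-N3 bond order of 2.00 and a C8-C4 bond order of 2.64. I can place the structure on the path now. This is an early transition state.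

Which frontier pairing has the narrower gap? The gap from the HOMO of partner B to the LUMO of partner A at B3LYP-D3(BJ)/def2-SVP, 5.7 eV, is smaller than the gap from the HOMO of partner A to the LUMO of partner B at B3LYP-D3(BJ)/def2-SVP, 8.1 eV. Does charge pass between the partners? The calculation assigns a net charge of 0.00 e on partner A at the transition state and a net charge of 0.00 e on partner B at the transition state.

Energies come next. Unless something else is named, barriers are counted from the separated molecules and given in enthalpy, in the gas phase, at ωB97M-V/def2-TZVP//B3LYP-D3(BJ)/def2-SVP. What does it cost to bend each partner into shape? The electronic distortion energy of partner A at B3LYP-D3(BJ)/def2-SVP in the gas phase, 10.7 kcal/mol, is larger than that of partner B, 4.9 kcal/mol. Against that cost stands an electronic interaction energy of -11.8 kcal/mol between the two distorted partners at the transition state at B3LYP-D3(BJ)/def2-SVP in the gas phase.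

How high is the climb? For this step the calculation gives a barrier that comes to 9.0 kcal/mol in enthalpy above the separated molecules at ωB97M-V/def2-TZVP//B3LYP-D3(BJ)/def2-SVP in the gas phase. The blind forecast of 13.0 kcal/mol for the barrier in enthalpy above the separated molecules at ωB97M-V/def2-TZVP//B3LYP-D3(BJ)/def2-SVP in the gas phase was 4.0 kcal/mol too high.

Where does the step end? It closes with a reaction energy that comes to -114.3 kcal/mol in enthalpy between the separate, relaxed molecules of the two sides at ωB97M-V/def2-TZVP//B3LYP-D3(BJ)/def2-SVP in the gas phase.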